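Student: The nitrile `[CH3:7][CH2:6][CH2:12][C@@H:1](C)[C:11]#[N:3]` has three rearrangements drawn for it; how do I tell them apart by looking?

Which bonds does each channel touch, how far have they changed at each saddle point, and how high does each barrier stand?

Begin with the reactant as drawn. C1 carries a methyl group, a propyl chain and the cyano group, whose atoms are C11 and N3. All three channels use that cyano group, and each uses it in its own fashion.

Channel 3 is written `C[CH2:6][CH2:12][C@@H:1](C)[C:11]#[N:3]>>C[CH:6]=[CH2:12].C[CH:1]=[C:11]=[NH:3]`. A hydrogen, H6a, sits on C6 of the chain, and C12 is the methylene between C6 and C1. N3-H6a forms, C6-H6a breaks and C12-C1 breaks. The product side holds propene and a ketenimine, `C=CC` and `CC=C=N`. The reacting atoms form a ring of six atoms at the transition state.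

Channel 2 is written `CCC[C@@H:1](C)[C:11]#[N:3]>>CCC[C@@H:1](C)[N+:3]#[C-:11]`. Here the chain is untouched. C1-N3 forms and C1-C11 breaks, and the product is the isonitrile `[C-]#[N+][C@H](C)CCC`.

Channel 1 is written `C[C@H](C[CH2:6][CH3:7])[C:11]#[N:3]>>C[C@H](C[CH:6]=[CH2:7])/[CH:11]=[N:3]/[H]`. Two hydrogens of the chain, H6b on C6 and H7 on C7, are handed to the cyano group. C11-H6b forms, N3-H7 forms, C6-H6b breaks and C7-H7 breaks. The product `[H]/N=C/[C@H](C)CC=C` has an imine at one side and a vinyl group at the other. Again the reacting atoms form a ring of six atoms at the transition state.

How far has each bond changed at its saddle point? A word on the yardstick: by bond order is meant the Wiberg bond order in the IAO basis, at B3LYP-D3(BJ)/def2-SVP on the data set's geometries.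

In channel 3, N3-H6a has made 58% of its change in bond order at the transition state of channel 3, C6-H6a has made 63% of its change in bond order, and C12-C1 has made 64% of its change in bond order. On the two breaking bonds: C12-C1 and C6-H6a are about equally far along at the transition state of channel 3. For the whole set, on average the three forming and breaking bonds stand at 62% of their change in bond order at the transition state of channel 3, and the transition state of channel 3 is late.

In channel 2 there are only two bonds to ask about: C1-N3 has made 43% of its change in bond order at the transition state of channel 2, and C1-C11 has made 55% of its change in bond order. Here on average the two forming and breaking bonds stand at 49% of their change in bond order, and the transition state of channel 2 is central.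

In channel 1 look at H6b and its two partners: C11-H6b has made 63% of its change in bond order at the transition state of channel 1, and C6-H6b has made 65% of its change in bond order. On that pair: C6-H6b and C11-H6b are about equally far along at the transition state of channel 1. For H7, N3-H7 has made 56% of its change in bond order at the transition state of channel 1, and C7-H7 has made 58% of its change in bond order. Over the four bonds, on average the four forming and breaking bonds stand at 61% of their change in bond order, and the transition state of channel 1 is late.

Now the energies. In what follows, energies are given in electronic energy at ωB97X-D3/def2-TZVP in the gas phase, unless something else is named, and a barrier is counted from the reactant as the data set optimised it. The energies at ωB97X-D3/def2-TZVP are those of the data set of Grambow, Pattanaik and Green; the set checked for each saddle point that the motion of the imaginary mode fits the bonds that change and reports no path followed down from any of them; bond orders, charges and any energy named at B3LYP-D3(BJ)/def2-SVP are ours, on the data set's geometries.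

How high is each barrier? The three come out in rising order of the barrier in electronic energy at ωB97X-D3/def2-TZVP in the gas phase (above the reactant as the data set optimised it): channel 2, 60.8 kcal/mol; channel 3, 74.0 kcal/mol; channel 1, 98.3 kcal/mol. The verdict of the computed numbers is that channel 2 has the smallest barrier of the channels told here. As for the gaps, the barrier in electronic energy at ωB97X-D3/def2-TZVP in the gas phase (above the reactant as the data set optimised it) of channel 3 lies 13.2 kcal/mol above that of channel 2. On the other side, the barrier in electronic energy at ωB97X-D3/def2-TZVP in the gas phase (above the reactant as the data set optimised it) of channel 2 lies 37.5 kcal/mol below that of channel 1.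

What does each product side stand at? The reaction energies read in rising order of the reaction energy in electronic energy at ωB97X-D3/def2-TZVP in the gas phase (between the two sides as the data set optimised them): channel 2, 19.6 kcal/mol; channel 1, 23.2 kcal/mol; channel 3, 46.6 kcal/mol.

One question remains: how evenly do the changing bonds share the change at each saddle point? The three channels line up in rising order of the synchronicity at the transition state: channel 2, 0.88; channel 1, 0.96, and channel 3, 0.97, about the same.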